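`C/[CH:5]=[CH:2]/OC(F)(F)F.Clc1ccc([C:9](=[O:3])[O:10][OH:8])cc1>>C[C@H:5]1[C@H:2](OC(F)(F)F)[O:8]1.Clc1ccc([C:9]([OH:3])=[O:10])cc1`

`C/[CH:5]=[CH:2]/OC(F)(F)F.C[C:9](=[O:3])[O:10][OH:8]>>C[C@H:5]1[C@H:2](OC(F)(F)F)[O:8]1.C[C:9]([OH:3])=[O:10]`

One class holds both reactions shown: taken from left to right as drawn, either one is an epoxidation of an alkene by a peracid (the Prilezhaev reaction).

One group separates the two drawings: C9 carries a 4-chlorophenyl ring in the 4-chlorophenyl member and a methyl group in the methyl member. The left-hand side of each reaction holds two molecules. One is the alkene `C/[CH:5]=[CH:2]/OC(F)(F)F`, the same in both members, with a double bond between C5 and C2, a methyl group on C5 and a trifluoromethoxy group on C2. The other is the peracid, in which C9 has a double bond to O3 and a single bond to O10, O10 is joined to O8, and O8 carries H8. The right-hand side also holds two molecules: an epoxide, the same in both members, whose three-membered ring is made of C5, C2 and O8, and a carboxylic acid, in which O3 carries the former H8.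

C5-O8 forms, C2-O8 forms and H8-O3 forms. O8-H8 breaks and O8-O10 breaks. C5-C2 drops to a single bond, C9-O3 drops to a single bond, and O10-C9 rises to a double bond. On the left-hand side, the changed group sits directly on C9, an atom whose bonds change, and O3 and O10 are its neighbours. On the right-hand side, it sits on C9 of the acid, and the epoxide holds none of it.

A difference of 1.0 kcal/mol or less is too close to call; above that, the lower reaction energy is the more negative or less positive one; both reaction energies are defined alike: the difference between the separate, relaxed molecules of the two sides, with the left-hand side subtracted; the structures of reactants and products were optimised once, at B3LYP-D3(BJ)/def2-SVP, and both levels use them; what is compared throughout is the electronic reaction energy in the gas phase.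

Taken at B3LYP/def2-SVP, the reaction energy is -52.7 kcal/mol in the 4-chlorophenyl member's case and -51.6 kcal/mol in the methyl member's; the 4-chlorophenyl member's reaction energy is the lower of the two, by 1.1 kcal/mol.

At B3LYP-D3(BJ)/def2-SVP the reaction energy of the 4-chlorophenyl member is -52.6 kcal/mol and that of the methyl member -51.6 kcal/mol, 1.0 kcal/mol from each other: no lower member is named.

Run the methyl member's reaction forwards and the 4-chlorophenyl member's backwards, on paper: the energy of that exchange is the methyl member's reaction energy less the 4-chlorophenyl member's.

On going from B3LYP/def2-SVP to B3LYP-D3(BJ)/def2-SVP the reaction energy of the 4-chlorophenyl member shifts by +0.1 kcal/mol, the one of the methyl member by 0.0 kcal/mol; that takes the difference from +1.1 kcal/mol to +1.0 kcal/mol: a change of 0.1 kcal/mol.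

The count for this class covers 756 pairs built from 492 reactions: a pair's difference changes by a median of 0.1 kcal/mol, against 0.1 kcal/mol for a reaction energy alone, both as sizes; in eight pairs out of ten the change is 0.2 kcal/mol or less; ranking is possible at B3LYP/def2-SVP for 426 pairs: at B3LYP-D3(BJ)/def2-SVP the ranking comes out the same in 410, opposite in none, too close to call in 16; this pair was itself counted for the class.

Given a further pair from this class, no correction is applied: the difference at B3LYP/def2-SVP is taken over at B3LYP-D3(BJ)/def2-SVP, and eight times out of ten that misses by 0.2 kcal/mol or less; the ranking is kept in 410 of 426 ranked pairs; here the difference is no steadier than a single reaction energy, whose median shift is 0.1 kcal/mol against 0.1 kcal/mol; the 0.2 kcal/mol reflects how the differences scatter, not how accurate either level is.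

For this pair the rule is off by 0.1 kcal/mol, a miss within the 0.2 kcal/mol that covers eight pairs in ten; at B3LYP/def2-SVP the lower reaction energy belongs to the 4-chlorophenyl member; at B3LYP-D3(BJ)/def2-SVP the call is too close.

How often such an estimate holds was counted on some computed cases of the class; for further cases it may hold less often.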